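The reactant `C[C:7]12C[CH:6]1[C:5](=O)[NH:3]2` is a bicycle in which a three-membered carbon ring and a four-membered lactam ring share one edge, the bond C7-C6. C7 is a quaternary carbon: it carries the methyl group, the ring nitrogen N3, C6 and the methylene carbon of the small ring. C6 bears one hydrogen and is bonded to the carbonyl carbon C5. N3 carries a hydrogen and sits between C7 and C5, and the oxygen sits on C5. The products are `C[C:7]1=[CH:6]C1` and `[NH:3]=[C:5]=O`. To reach them C6-C5 breaks and C7-N3 breaks, while C7-C6 rises to a double bond and N3-C5 rises to a double bond. The reacting atoms C7, C6, C5 and N3 form a ring of four atoms at the transition state.

From the structures alone, the forecaster reasoned that the reactant is high in energy as a fused bicycle, but it thought that the small unsaturated ring in the product carries a cost of its own. The step should then be neither strongly releasing nor strongly consuming energy, and the transition state was expected to be central. On the sequence, the forecaster argued from the reverse addition, in which the carbon-carbon bond would form ahead of the closure at nitrogen. Run backwards, C7-N3 should therefore change before C6-C5. The forecaster thought that the methyl-bearing C7 could carry positive character, and it reasoned that N3 next to the carbonyl group could carry the negative counterpart. Both breaks were nevertheless expected to fall within one stage, with no intermediate between them. The forecaster assumed that the fused reactant would make the ring opening cheaper than in a plain lactam, and it guessed the barrier on that reasoning.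

Two conventions are needed to follow the path. For the energies, energies are given in electronic energy at B3LYP-D3(BJ)/def2-SVP in the gas phase, unless something else is named, and a barrier is counted from the minimum at the reactant end of the path. For the bonds, by bond order is meant the Wiberg bond order in the IAO basis.

The place to look in the middle of the path is the pair of breaking bonds on the two sides of the lactam ring: at 50% of the stretch of the path in which the bonds change the electronic energy at B3LYP-D3(BJ)/def2-SVP in the gas phase is 56.1 kcal/mol above the minimum at the reactant end of the path, with C6-C5 at 1.60 Å (bond order 0.78), C7-N3 at 2.41 Å (0.32). As to where the top of the profile lies, the transition state comes at 62% of the stretch of the path in which the bonds change. The blind forecast that the transition state would be central holds: judged by how far the bond changes have come, the transition state is central.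

The next thing to look at is the carbon-carbon side of the ring near the product end, where the two fragments are separating: at 97% of the stretch of the path in which the bonds change the electronic energy at B3LYP-D3(BJ)/def2-SVP in the gas phase is 43.1 kcal/mol above the minimum at the reactant end of the path, with C6-C5 at 2.27 Å (bond order 0.11), C7-N3 at 2.70 Å (0.01). Turning to the sequence of the two breaks: the blind forecast that C7-N3 would change before C6-C5 along the path holds: along the path C7-N3 changes before C6-C5. On the question of whether the profile is divided, the forecast that the path would run in one stage holds: along the path the bonds change in one stage.

There remains the height of the climb. The calculation gives a barrier in electronic energy above the minimum at the reactant end of the path at B3LYP-D3(BJ)/def2-SVP in the gas phase that comes to 57.8 kcal/mol. A single-point evaluation on the same geometries yields a barrier in electronic energy above the minimum at the reactant end of the path at ωB97M-V/def2-TZVP//B3LYP-D3(BJ)/def2-SVP in the gas phase that comes to 61.5 kcal/mol. Concerning that height, the blind forecast of 32.0 kcal/mol for the barrier in electronic energy above the minimum at the reactant end of the path at B3LYP-D3(BJ)/def2-SVP in the gas phase came out 25.8 kcal/mol too low.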